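`CC/[N:4]=[C:2](\C)[N:1](C1CC1)[C:7](C)=O>>CC[N:4](/[C:2](C)=[N:1]/C1CC1)[C:7](C)=O`

`CC/[N:4]=[C:2](\C)[N:1](c1ccco1)[C:7](C)=O>>CC[N:4](/[C:2](C)=[N:1]/c1ccco1)[C:7](C)=O`

The two reactions drawn here belong to one class: read from left to right, each is a 1,3-shift of an acyl group between the two nitrogens of an amidine.

Note to self: one thing changes between the two structures, the group on N1, which is cyclopropyl in the cyclopropyl member and 2-furyl in the 2-furyl member. The cyclopropyl ring has three carbons. The 2-furyl ring has five atoms, four carbons and one oxygen, and it is attached through the carbon next to that oxygen. The rest of the reactant is common to both members. Each reactant is a neutral amidine: C2 carries a methyl group and is double-bonded to N4, N4 carries an ethyl group, and N1 is singly bonded to C2. An acetyl group sits on N1, attached through its carbonyl carbon C7. In both reactions C7-N4 forms and C7-N1 breaks. N1-C2 rises to a double bond, and C2-N4 drops to a single bond. The changed group sits directly on N1, an atom that loses a bond, and it stays there. In each product N4 bears the ethyl group, the acetyl group and C2, while N1 is an imine nitrogen, double-bonded to C2 and carrying the changed group.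

No lower barrier is named where the two lie within 1.0 kcal/mol; the level and the medium stay the same throughout: B3LYP-D3(BJ)/def2-SVP, in the gas phase; each structure is optimised at B3LYP-D3(BJ)/def2-SVP, and the harmonic frequencies are computed on it at the same level; a barrier means, for both members, the height above the reactant at its lowest located minimum; 298.15 K and 1 atm, ideal gas, are the conditions of the free energies.

In electronic energy one finds a barrier of 29.9 kcal/mol for the cyclopropyl member and of 24.4 kcal/mol for the 2-furyl member; between the two lies a gap of 5.5 kcal/mol, the 2-furyl member being the lower.

The barriers in free energy are 28.0 kcal/mol for the cyclopropyl member and 23.1 kcal/mol for the 2-furyl member; the gap is 4.9 kcal/mol, and the lower barrier is the 2-furyl member's.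

Going from electronic energy to free energy, the barrier of the cyclopropyl member moves by -1.9 kcal/mol, that of the 2-furyl member by -1.3 kcal/mol; the gap between the two, counted as the 2-furyl member's barrier less the cyclopropyl member's, changes from -5.5 kcal/mol to -4.9 kcal/mol, by 0.6 kcal/mol.

Among 71 counted pairs that 64 reactions of the class form, the median size of a barrier's move is 1.5 kcal/mol, that of a gap's move 0.6 kcal/mol; 0.9 kcal/mol or less holds for eight of ten gaps; counted over the 50 pairs whose gap is called in electronic energy: the same order in free energy in 47, the other order in none, too close to call in 3; this pair is one of those counted.

With a further pair of the class in view, the gap in electronic energy carries over to free energy as it is, within 0.9 kcal/mol in eight cases of ten; a barrier by itself moves by 1.5 kcal/mol in the median, at least twice as far as a gap (0.6 kcal/mol); none of these numbers says how accurate the harmonic treatment is.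

This pair's own move of the gap, 0.6 kcal/mol, lies within the 0.9 kcal/mol of eight in ten; the pair's order holds: the 2-furyl member has the lower barrier in electronic energy and in free energy.

How often such an estimate holds was counted on some computed cases of the class; for further cases it may hold less often.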